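What stays the same on both sides is the far end of the substrate. A benzene ring carries a chlorine beside the arm that reaches the metal, and opposite that arm sits a pyrazoline ring. A thiophene hangs from the stereocentre of the pyrazoline, next to a ring nitrogen, and that same nitrogen carries a thiazolone ring through the carbon lying between its nitrogen and sulfur. None of these atoms has a label, and I can set them aside as spectators for the walk through the step.

Here is the step: `[Pd:1]([Cl:5])(<-[P:6](c1c(-c2ccccc2)cccc1)(C(C)(C)C)C(C)(C)C)[CH2:4][CH2:3]c1c(Cl)cc(C2=NN([C@H](C2)c2sccc2)C2=NC(CS2)=O)cc1>>[PdH:1]<-1(<-[CH:3](c2c(Cl)cc(C3C[C@@H](N(N=3)C3=NC(=O)CS3)c3sccc3)cc2)=[CH2:4]1)(<-[P:6](C(C)(C)C)(c1ccccc1-c1ccccc1)C(C)(C)C)[Cl:5]`. As drawn, the step is a beta-hydride elimination at palladium.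

Now I read the metal. In the starting complex Pd1 bears a biphenylyl di-tert-butylphosphine and chloride. Both energies and geometries stem from OrbMol v2, a neural network potential. The organic arm is attached to Pd1 through C4, then C4 leads to C3, and C3 carries H3 and the benzene ring. That gives me the named atoms to follow. As drawn, Pd1-H3 forms, and C3-H3 breaks; C3 joins Pd1 as part of the bound alkene.

The drawing leaves some things open, and I want to ask them before looking at any shape. Is H3 already in touch with the metal at the start? At the start H3 and C3 are held by Pd1 in an agostic contact that is not drawn. And how are the groups arranged around Pd1 at each end? At the start C4 stands across Pd1 from P6, at the end the former H3 from Cl5, and no rearranged form was computed.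

Next, the shape at the three points. How far has the hydrogen travelled? C3-H3 is 1.22 Å before the step and 1.62 Å at the saddle. Pd1-H3 is 1.55 Å at the saddle point and 1.52 Å after the step.

What happens to the carbon arm while H3 moves across? Pd1-C3 is 2.30 Å before the step and 2.26 Å at the saddle. Pd1-C4 is 2.01 Å before the step, 2.12 Å in the transition state and 2.34 Å after the step. At the saddle point C4-C3 stands at 1.40 Å; it is 1.47 Å before the step and 1.36 Å after the step.

Do the ligands on the metal respond as well? Before the step Pd1-P6 is 2.43 Å, at the saddle point 2.35 Å, after the step 2.28 Å. Before the step Pd1-Cl5 is 2.34 Å, at the saddle point 2.39 Å, after the step 2.43 Å.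

On to the energies, and I note their origin first. OrbMol v2 was fitted to ωB97M-V/def2-TZVPD; a small network taught at this level on similar steps corrected its electronic energies. With that in mind, here is the reference point. The scale is gas-phase electronic energy, from the starting form. The path passes through a saddle point 2.1 kcal/mol above the start. The barrier rests on a single starting conformer. The step ends 3.5 kcal/mol below its start. The remaining steps of the cycle were not calculated.

How much weight can these energies carry? In one direction, forward or back, the barrier lies near the method's error. Is anything left out of them? Zero-point energy is left out of the electronic energies, and a hydrogen moves in this step.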